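`C[C:4](=O)[O:8]/[CH:3]=[C:2](/c1ccccn1)[C:7](C)=[O:5]>>C[C:4](=O)[O:5]/[C:7](C)=[C:2](/c1ccccn1)[CH:3]=[O:8]`

`CC(C)C/[C:2](=[CH:3]/[O:8][C:4](C)=O)[C:7](C)=[O:5]>>CC(C)C/[C:2]([CH:3]=[O:8])=[C:7](\C)[O:5][C:4](C)=O`

The two reactions drawn here belong to one class: read from left to right, each is a 1,5-shift of an acyl group between the two oxygens of an enol ester of a 1,3-dicarbonyl compound.

The single change between the two structures is the group on C2: the 2-pyridyl member carries a pyridine ring there, bonded through the ring carbon next to the ring nitrogen, and the isobutyl member carries an isobutyl group, bonded through its methylene carbon. Each reactant is an enol ester. The acetyl carbonyl carbon C4 is bonded to O8, O8 to C3, and C3, which bears one hydrogen, is joined to C2 by a double bond. C2 also holds C7, a ketone carbon with a methyl group and the carbonyl oxygen O5. In both reactions O5-C4 forms and O8-C4 breaks, so the acetyl group passes from one oxygen to the other. Along the chain between these oxygens, C3-O8 rises to a double bond, C2-C3 drops to a single bond, C7-C2 rises to a double bond, and O5-C7 drops to a single bond. The varied group stands on an atom that has no bond forming or breaking: C2 lies next to C3 and C7, two bonds away from O5 and from O8. Each product is again an enol ester: C7 bears the methyl group and O5, which now holds the acetyl group, while C3 has become an aldehyde carbon with O8 as its carbonyl oxygen.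

A barrier means, for both members, the height above the reactant at its lowest located minimum; every barrier below is an electronic energy in the gas phase; which barrier is the lower is said only for gaps over 1.0 kcal/mol; each structure is the one optimised at B3LYP-D3(BJ)/def2-SVP, whatever the level of its energy. At M06-2X/def2-TZVP one finds a barrier of 18.4 kcal/mol for the 2-pyridyl member and of 21.1 kcal/mol for the isobutyl member: the 2-pyridyl member has the lower barrier, by 2.7 kcal/mol. At ωB97M-V/def2-TZVP the calculation gives 16.0 kcal/mol for the 2-pyridyl member and 18.6 kcal/mol for the isobutyl member: the two lie 2.6 kcal/mol apart, and the 2-pyridyl member has the lower barrier. Between M06-2X/def2-TZVP and ωB97M-V/def2-TZVP the two barriers move by -2.4 kcal/mol (the 2-pyridyl member) and -2.5 kcal/mol (the isobutyl member); with its sign, as the isobutyl member's barrier less the 2-pyridyl member's, the gap reads +2.7 kcal/mol and then +2.6 kcal/mol: a move of 0.1 kcal/mol. For the 311 pairs counted in this class, which 235 reactions make up, the same change of level moves a barrier by 2.3 kcal/mol in the median and a pair's gap by 0.2 kcal/mol, sizes without sign; eight of ten gaps move by 0.4 kcal/mol or less; where the gap is called at M06-2X/def2-TZVP, in 170 pairs, the order holds at ωB97M-V/def2-TZVP in 158, turns in none and is too close to call in 12; the count takes in this pair too. Where a further pair of the class comes in, the gap at ωB97M-V/def2-TZVP is usually found within 0.4 kcal/mol of the gap at M06-2X/def2-TZVP; a barrier by itself moves by 2.3 kcal/mol in the median, at least twice as far as a gap (0.2 kcal/mol); these numbers leave aside how near either level comes to the truth. For this pair the gap's move is 0.1 kcal/mol: within the 0.4 kcal/mol that covers eight cases of ten; the pair's order holds: the 2-pyridyl member has the lower barrier at M06-2X/def2-TZVP and at ωB97M-V/def2-TZVP.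

How often such an estimate holds was counted on some computed cases of the class; for further cases it may hold less often.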